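Look first at what the forecaster had on the desk: the two structures, the bonds that change, the level of theory, the medium and the question, and not one number from the calculation. You start from the same place. The reaction as drawn runs `[H]/[N:5]=[C:1](/N)[N:4](O)[CH:2]=C>>C=[CH:2][NH:5]/[C:1](N)=[N:4]\O`.

What can you read off these structures? In the reactant, C1 carries an amino group and stands between two nitrogens. N5 is the imine nitrogen, with its hydrogen, and it is double-bonded to C1. N4 is singly bonded to C1, and it bears a hydroxyl group and the vinyl group, attached through C2. In the product, the vinyl group sits on N5, which keeps its hydrogen, and the hydroxyl group is still on N4.

Which bonds must change? C2-N5 forms and N4-C2 breaks. C1-N5 drops to a single bond, and N4-C1 rises to a double bond. So the vinyl group has moved from one nitrogen to the other across the central carbon. At the transition state the reacting atoms form a ring of four atoms: C2, N4, C1 and N5.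

What would you make of that from the drawing alone? The forecaster reasoned that a concerted suprafacial shift across three atoms should be geometrically and electronically disfavored. It reasoned that the migrating vinyl group should help, because its pi system could interact with both nitrogen lone pairs at once. The core was expected to spread charge, so that the transition state should be partly charge-separated without becoming a full ion pair. The forecaster thought the amino group on C1 should stabilise developing positive charge. It also thought the hydroxyl group should make N4 a somewhat better leaving nitrogen, in the mistaken belief that the lone pair on N4 would already be partly engaged with oxygen, which in fact withdraws inductively and does not accept that lone pair. The forecaster concluded that the barrier should fall in the range of four-centre sigmatropic shifts on heteroatom frameworks.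

The shape of the saddle point came next. The forecaster expected the product to lie close to the reactant in energy. It reasoned that such a step through a tight cyclic geometry should have a roughly symmetric transition state. The forecaster pictured both partial bonds as long, and it expected the forming bond to be the longer of the two. The transition state should therefore be central.

Now to the calculation. Energies are given in electronic energy at ωB97M-V/def2-TZVP//B3LYP-D3(BJ)/def2-SVP in the gas phase, unless something else is named, and a barrier is counted from the minimum at the reactant end of the path.

How high is the pass? For this shift the calculation gives a barrier in electronic energy above the minimum at the reactant end of the path at ωB97M-V/def2-TZVP//B3LYP-D3(BJ)/def2-SVP in the gas phase that comes to 90.6 kcal/mol. The blind forecast of 40.0 kcal/mol for the barrier in electronic energy above the minimum at the reactant end of the path at ωB97M-V/def2-TZVP//B3LYP-D3(BJ)/def2-SVP in the gas phase came out 50.6 kcal/mol too low. The step as a whole carries a reaction energy in electronic energy between the minima at the two ends of the path at ωB97M-V/def2-TZVP//B3LYP-D3(BJ)/def2-SVP in the gas phase that comes to -6.6 kcal/mol. At this level the product lies lower, relative to the reactant, than the forecaster expected.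

Where do the atoms stand at the top? Take the breaking bond. The optimised reactant has N4-C2 measuring 1.40 Å at the reactant end of the path. The saddle point has N4-C2 measuring 2.18 Å at the transition state. The forecast of 1.95 Å for N4-C2 came out 0.23 Å too short.

What about the new bond? The finished bond shows C2-N5 measuring 1.39 Å at the product end of the path. Back at the saddle point you find C2-N5 measuring 2.14 Å at the transition state. The forecast of 2.02 Å for C2-N5 came out 0.12 Å too short, which counts as a hit.

Lengths are one measure, and you need a second for how far each bond has come. By bond order is meant the Wiberg bond order in the IAO basis, by charge the IAO charge, at B3LYP-D3(BJ)/def2-SVP. The two partial bonds of the ring carry a C2-N5 bond order of 0.29 at the transition state and an N4-C2 bond order of 0.28. Inside the core you read an N4-C1 bond order of 1.13 and a C1-N5 bond order of 1.26.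

How do the bonds move along the path? Along the path the bonds change in one stage. Where has each one got to at the top? C2-N5 has covered 24% of the way to its product bond order at the transition state, and N4-C2 has covered 75% of the way to its product bond order.

That leaves the position of the saddle point as a whole. On average the two forming and breaking bonds stand at 50% of their change in bond order. The blind forecast that the transition state would be central holds: the transition state is central.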